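`C[C:2](=[O:3])[N:9](C)[SiH2:4]CC#N`

A: Start with the silicon. Si4 carries two hydrogens, N9 and a methylene group that bears the cyano group. N9 also holds a methyl group and C2. C2 holds a second methyl group and a double bond to O3.

B: Then write out the step with its labels.

A: The step runs `C[C:2](=[O:3])[N:9](C)[SiH2:4]CC#N>>C/[C:2]([O:3][SiH2:4]CC#N)=[N:9]\C`.

B: Which bonds change?

A: Si4-O3 forms and Si4-N9 breaks. N9-C2 rises to a double bond, and C2-O3 drops to a single bond.

A: As drawn, from left to right, this step is a 1,3-shift of a silyl group from nitrogen to oxygen.

B: Where was the geometry found?

A: The saddle point and the minima on both sides were optimised at B3LYP-D3(BJ)/def2-SVP in the gas phase. Every other level is a single point on those geometries.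

B: How high is the barrier at each level? How far does each number stand from the one at the geometry's own level? And what does each level give for the reaction energy?

A: Unless something else is named, an energy here is an electronic energy at B3LYP-D3(BJ)/def2-SVP in the gas phase, and a barrier is counted from the reactant at its lowest located minimum. The silyl shift has a 12.2 kcal/mol barrier in electronic energy above the reactant at its lowest located minimum at B3LYP-D3(BJ)/def2-SVP in the gas phase.

B: Keep that name and change the basis set.

A: The single points give an 11.7 kcal/mol barrier in electronic energy above the reactant at its lowest located minimum at B3LYP-D3(BJ)/def2-TZVP//B3LYP-D3(BJ)/def2-SVP in the gas phase.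

B: Now the next name, one basis set at a time.

A: The calculation finds a 12.3 kcal/mol barrier in electronic energy above the reactant at its lowest located minimum at ωB97X-D/def2-SVP//B3LYP-D3(BJ)/def2-SVP in the gas phase. The next basis set brings an 11.4 kcal/mol barrier in electronic energy above the reactant at its lowest located minimum at ωB97X-D/def2-TZVP//B3LYP-D3(BJ)/def2-SVP in the gas phase. The third has a 13.8 kcal/mol barrier in electronic energy above the reactant at its lowest located minimum at ωB97X-D/6-311+G(d,p)//B3LYP-D3(BJ)/def2-SVP in the gas phase.

B: One name remains.

A: It gives a 13.1 kcal/mol barrier in electronic energy above the reactant at its lowest located minimum at M06-2X/6-311+G(d,p)//B3LYP-D3(BJ)/def2-SVP in the gas phase.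

B: Now the reaction energies, in the same order, for the step from left to right.

A: The silyl shift has a reaction energy in electronic energy between the separate, relaxed molecules of the two sides at B3LYP-D3(BJ)/def2-SVP in the gas phase that comes to 6.5 kcal/mol. Changing the basis set gives a reaction energy in electronic energy between the separate, relaxed molecules of the two sides at B3LYP-D3(BJ)/def2-TZVP//B3LYP-D3(BJ)/def2-SVP in the gas phase that comes to 4.8 kcal/mol. The next name starts with a reaction energy in electronic energy between the separate, relaxed molecules of the two sides at ωB97X-D/def2-SVP//B3LYP-D3(BJ)/def2-SVP in the gas phase that comes to 8.0 kcal/mol. Its other two basis sets bring a reaction energy in electronic energy between the separate, relaxed molecules of the two sides at ωB97X-D/def2-TZVP//B3LYP-D3(BJ)/def2-SVP in the gas phase that comes to 6.1 kcal/mol and a reaction energy in electronic energy between the separate, relaxed molecules of the two sides at ωB97X-D/6-311+G(d,p)//B3LYP-D3(BJ)/def2-SVP in the gas phase that comes to 8.2 kcal/mol. The remaining name has a reaction energy in electronic energy between the separate, relaxed molecules of the two sides at M06-2X/6-311+G(d,p)//B3LYP-D3(BJ)/def2-SVP in the gas phase that comes to 6.1 kcal/mol.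

B: Back to the barrier. What is the shift from the geometry's own level to each of the others, in that order?

A: Going from B3LYP-D3(BJ)/def2-SVP to B3LYP-D3(BJ)/def2-TZVP//B3LYP-D3(BJ)/def2-SVP, in electronic energy in the gas phase, moves the barrier, counted from the reactant at its lowest located minimum, by 0.6 kcal/mol, which counts as about the same.

B: And the three basis sets of the next name?

A: Going from B3LYP-D3(BJ)/def2-SVP to ωB97X-D/def2-SVP//B3LYP-D3(BJ)/def2-SVP, in electronic energy in the gas phase, moves the barrier, counted from the reactant at its lowest located minimum, by 0.1 kcal/mol, which counts as about the same. Going from B3LYP-D3(BJ)/def2-SVP to ωB97X-D/def2-TZVP//B3LYP-D3(BJ)/def2-SVP, in electronic energy in the gas phase, moves the barrier, counted from the reactant at its lowest located minimum, by 0.9 kcal/mol, which counts as about the same. Going from B3LYP-D3(BJ)/def2-SVP to ωB97X-D/6-311+G(d,p)//B3LYP-D3(BJ)/def2-SVP, in electronic energy in the gas phase, raises the barrier, counted from the reactant at its lowest located minimum, by 1.6 kcal/mol.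

B: And the name that remains?

A: Going from B3LYP-D3(BJ)/def2-SVP to M06-2X/6-311+G(d,p)//B3LYP-D3(BJ)/def2-SVP, in electronic energy in the gas phase, moves the barrier, counted from the reactant at its lowest located minimum, by 0.9 kcal/mol, which counts as about the same.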